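I start with the ring of atoms in which the bonds change, and I read it straight from the reaction as drawn: `Cl[C:3]1=[CH:5]C[CH:7]=[CH:4]1.Fc1cccc([CH:9]=[O:6])c1>>Fc1cccc([C@@H:9]2[C@H:7]3C[C@H:5]([C:3](Cl)=[CH:4]3)[O:6]2)c1`. Six atoms make that ring: C5, C3, C4 and C7 from the chlorinated carbon ring, C9 and O6 from the aldehyde group. C3 carries the chlorine. As drawn, from left to right, this step is a hetero-Diels-Alder reaction of a diene with a heterodienophile.

I commit to the bond count now. Two bonds form, C7-C9 and C5-O6. C5 and C7 are the ends of the diene, and a methylene group links them. C3-C4 rises to a double bond. C4-C7 drops to a single bond, C3-C5 drops to a single bond, and C9-O6 drops to a single bond. The calculation has an endo transition state for this step.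

Two questions stay open. How high is the saddle point above the start? And which number is the barrier, once the kind of energy, the level and the medium are named?

I need a base. What follows is electronic energy at ωB97M-V/def2-TZVP on geometries from B3LYP-D3(BJ)/def2-SVP in the gas phase, with each barrier counted from the separated molecules, wherever nothing else is named. On that footing the step shows a barrier of 20.6 kcal/mol at ωB97M-V/def2-TZVP//B3LYP-D3(BJ)/def2-SVP in the gas phase, in electronic energy, above the separated molecules.

Now I go kind by kind, and I begin from that bare electronic energy. Zero-point energy comes in, and I reach a barrier of 22.4 kcal/mol at ωB97M-V/def2-TZVP//B3LYP-D3(BJ)/def2-SVP in the gas phase, in electronic energy with zero-point energy, above the separated molecules. I note the shift as well. Going from electronic energy to electronic energy with zero-point energy at B3LYP-D3(BJ)/def2-SVP in the gas phase raises the barrier, counted from the separated molecules, by 1.8 kcal/mol.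

The enthalpy of activation is the heat taken up at constant pressure in going from the separated molecules to the saddle point. I write down a barrier of 21.7 kcal/mol at ωB97M-V/def2-TZVP//B3LYP-D3(BJ)/def2-SVP in the gas phase, in enthalpy, above the separated molecules. Again I note the shift. Going from electronic energy to enthalpy at B3LYP-D3(BJ)/def2-SVP in the gas phase raises the barrier, counted from the separated molecules, by 1.1 kcal/mol.

Free energy comes after that, and I take the harmonic treatment to begin with. I now have a barrier of 35.7 kcal/mol at ωB97M-V/def2-TZVP//B3LYP-D3(BJ)/def2-SVP in the gas phase, in free energy (harmonic, 1 atm), above the separated molecules. I change the treatment of the low modes and arrive at a barrier of 36.7 kcal/mol at ωB97M-V/def2-TZVP//B3LYP-D3(BJ)/def2-SVP in the gas phase, in free energy (low modes after Grimme, 1 atm), above the separated molecules. The standard state is the last thing to vary. Back with the harmonic treatment, I arrive at a barrier of 33.8 kcal/mol at ωB97M-V/def2-TZVP//B3LYP-D3(BJ)/def2-SVP in the gas phase, in free energy (harmonic, 1 M), above the separated molecules. With both changes in place, I end on a barrier of 34.8 kcal/mol at ωB97M-V/def2-TZVP//B3LYP-D3(BJ)/def2-SVP in the gas phase, in free energy (low modes after Grimme, 1 M), above the separated molecules.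

Next I keep the geometries and vary the level. On the geometries optimised at B3LYP-D3(BJ)/def2-SVP, the saddle point's and those of the minima on both sides, the barrier in electronic energy above the separated molecules in the gas phase comes to 17.1 kcal/mol at B3LYP-D3(BJ)/def2-SVP, 19.5 kcal/mol at M06-2X/6-311+G(d,p), 21.2 kcal/mol at M06-2X/def2-TZVP, 19.7 kcal/mol at ωB97X-D/def2-SVP and 20.6 kcal/mol at ωB97M-V/def2-TZVP. I take the shifts one at a time. With B3LYP-D3(BJ)/def2-SVP as the reference, M06-2X/6-311+G(d,p)//B3LYP-D3(BJ)/def2-SVP gives a barrier, counted from the separated molecules, that is 2.4 kcal/mol higher, in electronic energy in the gas phase. Then, with B3LYP-D3(BJ)/def2-SVP as the reference, M06-2X/def2-TZVP//B3LYP-D3(BJ)/def2-SVP gives a barrier, counted from the separated molecules, that is 4.1 kcal/mol higher, in electronic energy in the gas phase. And with B3LYP-D3(BJ)/def2-SVP as the reference, ωB97X-D/def2-SVP//B3LYP-D3(BJ)/def2-SVP gives a barrier, counted from the separated molecules, that is 2.6 kcal/mol higher, in electronic energy in the gas phase.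

The medium comes last, and I take it one model at a time. At B3LYP-D3(BJ)/def2-SVP, in electronic energy, a conductor-like polarizable continuum model of toluene in place of the gas phase moves the barrier, counted from the separated molecules, by 0.6 kcal/mol: the two values count as about the same. At B3LYP-D3(BJ)/def2-SVP, in electronic energy, the SMD (solvation model based on density) continuum model of toluene in place of the gas phase raises the barrier, counted from the separated molecules, by 1.6 kcal/mol. At B3LYP-D3(BJ)/def2-SVP, in electronic energy, the SMD (solvation model based on density) continuum model of acetonitrile in place of the gas phase raises the barrier, counted from the separated molecules, by 1.5 kcal/mol.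

Where does the step lead? The path closes with a reaction energy of 1.4 kcal/mol at B3LYP-D3(BJ)/def2-SVP in the gas phase, in electronic energy, between the minima at the two ends of the path. The step has a reaction energy of -4.1 kcal/mol at ωB97M-V/def2-TZVP//B3LYP-D3(BJ)/def2-SVP in the gas phase, in electronic energy, between the minima at the two ends of the path.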